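Before any numbers, look at the drawing: `C[SiH2:5][CH2:2]/[CH:1]=[CH:9]/c1cc(F)cc(F)c1>>C[SiH2:5][C@@H:9](c1cc(F)cc(F)c1)[CH:1]=[CH2:2]`. On the left, Si5 carries a methyl group and two hydrogens and is bonded to the methylene carbon C2. C2 is joined to C1, and C1 is double-bonded to C9. C9 bears a phenyl ring with two fluorine atoms. On the right, Si5 sits on C9, next to that same ring, and C2 has become a bare methylene end.

The step drawn here, read from left to right, is a 1,3-silyl shift of an allylsilane.

For the bench chemist this is a short list of changes. Si5-C9 forms and Si5-C2 breaks. C2-C1 rises to a double bond and C1-C9 drops to a single bond. No other partner is involved, and silicon has to travel from one end of the three-carbon chain to the other. Does it let go of C2 before it reaches C9, or does it hold on to both? And how much does the trip cost?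

Start with the geometry at the top of the climb. The optimised structure has 2.41 Å for Si5-C9 and 2.42 Å for Si5-C2 at the transition state. Silicon is caught between the two carbons.

Next come the bonds themselves, and here the charges are IAO charges and the bond orders are of Wiberg's kind, in the IAO basis, at B3LYP-D3(BJ)/def2-SVP. The calculation has Si5-C9 with a bond order of 0.21 at the transition state and Si5-C2 with a bond order of 0.22. How far has each bond come? Si5-C9 stands at 23% of its change in bond order, and Si5-C2 stands at 78% of its change in bond order. As for the sequence, along the path Si5-C2 changes before Si5-C9. Is there an intermediate stop on the way? Along the path the bonds change in one stage. Where does the saddle point lie between the two ends? The two forming and breaking bonds have made 50% of their change in bond order on average at the transition state, and this is a central transition state.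

What happens to the charge on the two carbons as silicon crosses over? The carbon being reached has -0.16 e on C9 at the reactant end of the path and -0.28 e on C9 at the transition state. The carbon being left has -0.51 e on C2 at the reactant end of the path and -0.40 e on C2 at the transition state.

Now the price. Energies are given in enthalpy at ωB97M-V/def2-TZVP//B3LYP-D3(BJ)/def2-SVP in the gas phase, unless something else is named, and a barrier is counted from the minimum at the reactant end of the path. The calculation puts the shift at a 44.7 kcal/mol barrier in enthalpy above the minimum at the reactant end of the path at ωB97M-V/def2-TZVP//B3LYP-D3(BJ)/def2-SVP in the gas phase. What does a solvent continuum do to that barrier? Going from the gas phase to the SMD (solvation model based on density) continuum model of acetonitrile at B3LYP-D3(BJ)/def2-SVP, in electronic energy, moves the barrier, counted from the reactant at its lowest located minimum, by 0.4 kcal/mol, which counts as about the same. Where does the step end? The two ends of the path are separated by a reaction energy of 3.5 kcal/mol in enthalpy between the minima at the two ends of the path at ωB97M-V/def2-TZVP//B3LYP-D3(BJ)/def2-SVP in the gas phase.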